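How high is the barrier for this step, and what does its transition state look like? The source is the neural network potential OrbMol v2.

Let us begin with what the forecaster could see, and what not. It had the structures, the bonds that change and the question, but no number from the calculation. Here is the reaction it saw: `CNC(=O)c1sc(-c2ccc(Cl)cc2)nc1/[CH:1]=[N:3]\c1ccc(F)cc1.O=[C:2]([C@H]1CCC[N:6]1[C:10]1=[CH:9]COCC1)[OH:4]>>CNC(=O)c1sc(-c2ccc(Cl)cc2)nc1[C@@H:1]([NH:3]c1ccc(F)cc1)[C@@H:9]1COCC/[C:10]1=[N+:6]1\CCC[C@@H]1[C:2](=O)[O-:4]`.

The drawing shows an addition of a proline enamine to an imine.

Read the drawing with me. In the substrate, C1 carries a double bond to N3, and N3 bears the para-fluorophenyl ring. In the pyranone proline enamine, C9 and C10 share a double bond inside a six-membered ring that holds one oxygen, and C10 is bonded to the nitrogen N6 of the proline ring. The acid group of that ring carries H4 on O4. Comparing the two sides, C1-C9 forms, N3-H4 forms and H4-O4 breaks. C10-C9 drops to a single bond, N6-C10 rises to a double bond and C1-N3 drops to a single bond. The product carries a positive charge on N6 and a negative charge on O4.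

The forecaster reasoned that C9 would attack C1 while the acid would hand H4 to N3 in one cyclic transition state. It thought the thiazole and its amide group would make C1 fairly electrophilic. The enamine should be a good donor. Separating charge should be costly, but the forecaster argued that the proton transfer would neutralise much of the charge developing on N3. The forecaster concluded that a tightly bound ion pair would ease the barrier. The forecaster pictured the new C1-C9 bond as well advanced yet long at the transition state. The forecaster inferred that N3 would be considerably more basic than the carboxylate once that bond began to form. It expected the proton to be substantially shifted, with H4 close to shared between O4 and N3.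

Now the calculation.

The zero is the complex of the two partners, the scale gas-phase electronic energy, where nothing else is named.

For this step the calculation gives a 19.8 kcal/mol barrier. Only one starting conformer was followed. The blind forecast of 12.0 kcal/mol for the barrier lies 7.8 kcal/mol under the calculated value. The step as a whole comes with a reaction energy of 4.1 kcal/mol between the minima at the two ends of the path. One correction fitted to DFT is in the numbers, the saddle point lowered by three tenths of a kcal/mol.

Turn to the new carbon-carbon bond. The product has C1-C9 measuring 1.59 Å at the product end of the path. The optimised saddle point has C1-C9 measuring 2.23 Å at the transition state. The forecast of 2.05 Å for C1-C9 is 0.18 Å shorter than the calculated value.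

GFN2-xTB supplied the Wiberg bond orders. Around the new bond, the transition state shows a bond order of 0.33 for C1-C9 at the transition state, a bond order of 1.36 for C10-C9 and a bond order of 1.38 for N6-C10. On the imine and the acid group we find a bond order of 1.34 for C1-N3 and a bond order of 1.50 for O4-C2.

The proton comes next. The product has N3-H4 measuring 1.01 Å at the product end of the path. At the saddle point we read N3-H4 measuring 1.03 Å at the transition state and a bond order of 0.86 for N3-H4. For the bond to O4, the reactant side has H4-O4 measuring 0.99 Å at the reactant end of the path. The saddle point carries a bond order of 0.05 for H4-O4 at the transition state and H4-O4 measuring 1.80 Å. The forecast of 1.20 Å for H4-O4 is 0.60 Å shorter than the calculated value. The potential copies ωB97M-V/def2-TZVPD.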